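`c1ccc(-[c:1]2[n:4][cH:3][cH:9][n:8][n:5]2)cc1.CS[CH:7]=[CH2:6]`

I look at the ring before anything else. The phenyl group sits on C1, and C1 stands between N4 and N5. C9 carries a hydrogen and stands between N8 and C3. On the alkene, the methylthio group sits on C7, and C6 is a methylene end.

The step as drawn: `c1ccc(-[c:1]2[n:4][cH:3][cH:9][n:8][n:5]2)cc1.CS[CH:7]=[CH2:6]>>CS[C@H:7]1[C@@H:9]2[CH:3]=[N:4][C@@:1](c3ccccc3)([N:5]=[N:8]2)[CH2:6]1`.

As drawn, from left to right, this step is a Diels-Alder reaction of an azine with an alkene.

I read the bonds off the drawing. Two new bonds form: C1-C6 and C9-C7. C6-C7 drops to a single bond. N5-N8 rises to a double bond, and so does N4-C3. The phenyl group stays on C1. In the product, C1 and C9 are linked through N5-N8, through N4-C3 and through C6-C7.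

What would one expect from this? The forecaster reasoned that C1 would be the natural acceptor for C6. The forecaster reasoned that the sulfur lone pair would make C6 the nucleophilic end. The forecaster expected the methylthio group to lower the barrier relative to a plain alkene. The price was expected to be the lost stabilisation of the ring and the lost conjugation of the phenyl group with it. The bridged bicycle should add its own cost. Against that, the forecaster counted two new sigma bonds at the expense of two pi bonds. The forecaster thought the ring's stabilisation weak, so it expected a downhill reaction.

Now the height of the climb. I fix my terms: barriers are counted from the separated molecules; unless something else is named they are given in electronic energy, in the gas phase, at ωB97M-V/def2-TZVP//B3LYP-D3(BJ)/def2-SVP.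

The calculation finds a barrier in electronic energy above the separated molecules at ωB97M-V/def2-TZVP//B3LYP-D3(BJ)/def2-SVP in the gas phase that comes to 21.8 kcal/mol.

The blind forecast of 23.0 kcal/mol for the barrier in electronic energy above the separated molecules at ωB97M-V/def2-TZVP//B3LYP-D3(BJ)/def2-SVP in the gas phase was 1.2 kcal/mol too high, which counts as a hit.

I count the climb a second way. This time I get a barrier in electronic energy above the complex of the two partners at ωB97M-V/def2-TZVP//B3LYP-D3(BJ)/def2-SVP in the gas phase that comes to 27.8 kcal/mol.

I want the gap between the two zeros on the geometry's own level. Counted from the complex of the two partners the barrier in electronic energy at B3LYP-D3(BJ)/def2-SVP in the gas phase is 8.6 kcal/mol higher than counted from the separated molecules. The depth of the complex is no sharp number here: in a double-zeta basis close partners borrow each other's basis functions, and that lowers both the complex and the transition state by a few kcal/mol against the separated molecules.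

Next I keep the geometries and change the level. On the geometries optimised at B3LYP-D3(BJ)/def2-SVP, the saddle point's and those of the minima on both sides, the barrier in electronic energy above the separated molecules in the gas phase comes to 18.8 kcal/mol at B3LYP-D3(BJ)/def2-SVP, 18.1 kcal/mol at PBE0-D3(BJ)/def2-TZVP, 22.3 kcal/mol at ωB97X-D/6-311+G(d,p), 21.3 kcal/mol at ωB97X-D/def2-SVP and 21.8 kcal/mol at ωB97M-V/def2-TZVP.

I take the shifts one at a time. In electronic energy in the gas phase, the change from B3LYP-D3(BJ)/def2-SVP to PBE0-D3(BJ)/def2-TZVP//B3LYP-D3(BJ)/def2-SVP moves the barrier, counted from the separated molecules, by 0.8 kcal/mol, which counts as about the same.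

Next, in electronic energy in the gas phase, the change from B3LYP-D3(BJ)/def2-SVP to ωB97X-D/def2-SVP//B3LYP-D3(BJ)/def2-SVP raises the barrier, counted from the separated molecules, by 2.5 kcal/mol.

And the third: in electronic energy in the gas phase, the change from B3LYP-D3(BJ)/def2-SVP to ωB97X-D/6-311+G(d,p)//B3LYP-D3(BJ)/def2-SVP raises the barrier, counted from the separated molecules, by 3.5 kcal/mol.

Where does the step lead? The step shows a -13.2 kcal/mol reaction energy in electronic energy between the separate, relaxed molecules of the two sides at ωB97M-V/def2-TZVP//B3LYP-D3(BJ)/def2-SVP in the gas phase.

The blind forecast of -19.0 kcal/mol for the reaction energy in electronic energy between the separate, relaxed molecules of the two sides at ωB97M-V/def2-TZVP//B3LYP-D3(BJ)/def2-SVP in the gas phase was 5.8 kcal/mol too low.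

The path shows a -7.1 kcal/mol reaction energy in electronic energy between the minima at the two ends of the path at ωB97M-V/def2-TZVP//B3LYP-D3(BJ)/def2-SVP in the gas phase.

The same path carries a 0.5 kcal/mol reaction energy in electronic energy between the minima at the two ends of the path at B3LYP-D3(BJ)/def2-SVP in the gas phase.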